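The question is which bonds change in this step and how the step stands among the steps of its class. On the left stands `C[C:9](C)=[CH:4][CH2:6][O:3][S@@:2](=O)c1ccc([N+](=O)[O-])cc1`. Two methyl groups sit on C9, which is joined by a double bond to C4. C4 bears one hydrogen and is bonded to C6, a methylene carbon that carries O3. O3 links this chain to S2, and S2 also holds a second oxygen by a double bond and a benzene ring with a nitro group para to sulfur. On the right stands `C[C:9](C)([CH:4]=[CH2:6])[S@:2](=O)(c1ccc([N+](=O)[O-])cc1)=[O:3]`. The step drawn here, read from left to right, is a [2,3] rearrangement of an allyl sulfinate to an allyl sulfone.

In the product, S2 has four partners: C9, a ring carbon and two oxygens, each oxygen drawn with a double bond to sulfur. C9 carries the two methyl groups, S2 and C4, and C4 now belongs to a vinyl group that ends at C6. The new bond on the product side is C9-S2, at the end of the three-carbon chain that bears the methyl groups. C6-O3, at the other end of that chain, is gone, and O3 is bonded to S2 alone. C4-C6 rises to a double bond, O3-S2 rises to a double bond, and C9-C4 drops to a single bond. At the transition state, the reacting atoms form a ring of five atoms. S2 is drawn with a defined configuration in the reactant; in the product two doubly bonded oxygens sit on it, and that stereocentre is gone.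

One set of geometries, optimised at B3LYP-D3(BJ)/def2-SVP, serves both levels; all energies are electronic energies in the gas phase; each reaction energy is taken between the reactant and the product, each at its lowest located minimum. For this step the calculation gives a reaction energy of -10.1 kcal/mol at M06-2X/def2-TZVP and of -12.0 kcal/mol at ωB97M-V/def2-TZVP; the shift is -1.9 kcal/mol. Over 97 counted steps of this class, the shift has its median at -2.1 kcal/mol; -2.4 kcal/mol to -1.8 kcal/mol holds eight of ten; among those counted, this step lies inside that span. On a further step of the class, the reaction energy at ωB97M-V/def2-TZVP is estimated as the one at M06-2X/def2-TZVP less 2.1 kcal/mol, with a margin of 0.3 kcal/mol, as far as that span reaches from the median; that margin is on the change of level alone. Applied to this step, the rule turns -10.1 kcal/mol into -12.2 kcal/mol (less 2.1 kcal/mol); the calculation at ωB97M-V/def2-TZVP has -12.0 kcal/mol; the difference, 0.2 kcal/mol, is inside the margin.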